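Student: When a carbene carbon with two fluorines meets a triple bond, how does the three-membered ring close, and how high is the climb?

Start with what is drawn. One partner is `[F:1][C:2][F:5]`: C2 carries the fluorines F1 and F5 and nothing else. The other partner is `C[C:4]#[C:7]C`: C4 and C7 share a triple bond, and each of them bears one methyl group. The product is `C[C:4]1=[C:7](C)[C@:2]1([F:1])[F:5]`. In it C2 is joined to both alkyne carbons, so a three-membered ring has closed. The bonds C2-C4 and C2-C7 form. C4-C7 is drawn triple on one side of the arrow and double on the other. Both fluorines stay on C2, and the methyl groups stay where they were.

What would somebody say who has only these drawings? The forecaster reasoned that lone pairs on the fluorines feed the empty orbital on C2. It reasoned that this stabilises the carbene and leaves it with a real barrier even toward a dialkyl alkyne. The forecaster argued that the alkyne has the same group on either end, so that neither end should attract C2 over the other. The two new bonds were therefore expected to change together. The forecaster pictured one continuous closing motion with one transition state, and it expected no hidden intermediate. On the position, the forecaster thought that a stabilised carbene should release less energy on ring closure, and it reasoned that the transition state would then sit further along. It concluded that the transition state would be central.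

Now walk the path from the reactant end. Two conventions come before any value. For the energies, the level is B3LYP-D3(BJ)/def2-SVP in the gas phase and the energies are given in electronic energy, unless something else is named; a barrier is counted from the complex of the two partners. For the bonds, the bond orders are of Wiberg's kind, in the IAO basis and the charges are IAO charges.

Look at the two distances from C2 to the alkyne carbons at the start of the stretch: 1% into the stretch of the path in which the bonds change, the electronic energy at B3LYP-D3(BJ)/def2-SVP in the gas phase stands at 1.7 kcal/mol above the complex of the two partners; C2-C4 is 2.54 Å long (bond order 0.09), C2-C7 is 2.75 Å long (0.08).

The next thing to ask is how high the top lies. For the path itself the calculation gives a barrier in electronic energy above the complex of the two partners at B3LYP-D3(BJ)/def2-SVP in the gas phase that comes to 6.2 kcal/mol. On the same geometries, the second method yields a barrier in electronic energy above the complex of the two partners at ωB97M-V/def2-TZVP//B3LYP-D3(BJ)/def2-SVP in the gas phase that comes to 10.8 kcal/mol. As to the height, the blind forecast of 12.0 kcal/mol for the barrier in electronic energy above the complex of the two partners at B3LYP-D3(BJ)/def2-SVP in the gas phase lies 5.8 kcal/mol over the calculated value.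

Where along the stretch does that top stand? The transition state comes at 36% of the stretch of the path in which the bonds change. The blind forecast that the transition state would be central does not hold: judged by how far the bond changes have come, the transition state is early.

Beyond the top, keep your eye on the same two distances, now toward the product end: 74% into the stretch of the path in which the bonds change, the electronic energy at B3LYP-D3(BJ)/def2-SVP in the gas phase stands at 4.2 kcal/mol below the complex of the two partners; C2-C4 is 1.46 Å long (bond order 0.99), C2-C7 is 2.03 Å long (0.68).

How many stages does the bond change take? On that count, the blind forecast that the path would run in one stage holds: along the path the bonds change in one stage.

That leaves the sequence of the two ring bonds. C2-C4 is half changed at 42% of the stretch of the path in which the bonds change, and C2-C7 is half changed at 51% of that stretch. Regarding the sequence, the blind forecast that the two bonds would change together along the path has the numbers leaning against it: they put C2-C4 ahead of C2-C7, though not by enough on every measure for a firm call.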